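What sits on the reacting atoms? Read it off the step as drawn: `CN[N:9]=[CH2:8].C[N:1](C)[CH2:5]C>>CN[N:9]([CH2:8][N:1](C)C)[CH2:5]C`. On the left stands `[CH2:8]=[N:9]NC`, a hydrazone of formaldehyde. C8 is a methylene end with two hydrogens, double-bonded to N9, and N9 carries a second nitrogen, which bears a methyl group and one hydrogen. Beside it stands `C[CH2:5][N:1](C)C`, a tertiary amine. N1 bears two methyl groups and an ethyl group, and C5 is the methylene carbon of that ethyl group, with two hydrogens and its own methyl group. Both molecules in this step are neutral as drawn. What is called its class here: steps of two public data sets, computed anew, whose bonds form, break and change in order between the same elements and in the same pattern as this one's.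

So which bonds must change? Go through the two sides label by label. N1 starts with three carbon neighbours: two methyl carbons and C5. C5-N1 breaks, so the ethyl group leaves N1, and C5 keeps its methyl group and its two hydrogens. Where does C5 end up? On N9: C5-N9 forms. And what does N1 take in place of C5? It takes C8: N1-C8 forms. Two bonds form, then, and one breaks. One change remains, between the two atoms of the drawn double bond: C8-N9 drops to a single bond. The reacting atoms N1, C5, N9 and C8 form a ring of four atoms at the saddle point. Which atoms stand by? The methyl groups on N1, the methyl group on C5, and the second nitrogen on N9 with its methyl group and hydrogen: no bond to any of them changes. What is new in `C[CH2:5][N:9]([CH2:8][N:1](C)C)NC`? N9 now bears the ethyl group, C8 and the second nitrogen, all through single bonds, and C8, a methylene carbon with its two hydrogens, links N9 to N1, which carries its two methyl groups.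

The geometries come from B3LYP-D3(BJ)/def2-SVP; the barriers, electronic energies in the gas phase, count from the separated molecules. Between M06-2X/def2-TZVP and ωB97M-V/def2-TZVP this step's barrier moves by -1.6 kcal/mol: from 74.7 kcal/mol to 73.1 kcal/mol. Eight of ten of the 106 steps of its class computed alike show a move between -1.7 kcal/mol and 0.0 kcal/mol, with a median of -0.8 kcal/mol: this step lies inside that span. In eight of ten or more of these steps the class's median, added to the barrier at M06-2X/def2-TZVP, gave the barrier at ωB97M-V/def2-TZVP to within 0.9 kcal/mol: on a next step of the class computed alike allow for that much. This step's own sum, 73.9 kcal/mol, misses its barrier at ωB97M-V/def2-TZVP by 0.8 kcal/mol: within the allowance; without the median added the miss is 1.6 kcal/mol; this step is itself among the 106 steps counted.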